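Bonds to track in `O=[c:3]1[o:4][c:7](C(F)F)[n:9][s:2]1>>O=[C:3]=[O:4].FC(F)[C:7]#[N+:9][S-:2]`: C7-O4 and S2-C3 break, and C7-N9 and C3-O4 change order. The step drawn here, read from left to right, is a loss of carbon dioxide from a 1,3,4-oxathiazol-2-one to a nitrile sulfide.

Reactant first, `O=[c:3]1[o:4][c:7](C(F)F)[n:9][s:2]1`: a neutral five-membered ring with no formal charges. Walking round it gives C3, O4, C7, N9, S2, and S2 closes back onto C3. That makes two carbons, one oxygen, one nitrogen and one sulfur in the ring. C3 is the carbonyl carbon: it carries an exocyclic oxygen, and its two ring neighbours are O4 and S2. C7 stands between O4 and N9 and carries the difluoromethyl group, a carbon with two fluorines and one hydrogen. N9 and S2 have their two ring neighbours and no substituent.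

Now the changes, all in the same step. No bond forms between atoms that are unbonded in the reactant. C7-O4 breaks and S2-C3 breaks, and with those two gone the ring is open and falls into two molecules. One holds C3, O4 and the old exocyclic oxygen; the other holds C7, N9, S2 and the difluoromethyl group. Note for later: C3-O4 rises to a double bond, giving `O=[C:3]=[O:4]`, with C3 bearing its two oxygens and nothing else. The other product, `FC(F)[C:7]#[N+:9][S-:2]`, is an open chain: C7 bears the difluoromethyl group and a triple bond to N9, N9 has a formal plus charge, and S2, now terminal, has a formal minus charge.

The geometries come from B3LYP-D3(BJ)/def2-SVP; the barriers, electronic energies in the gas phase, count from the reactant at its lowest located minimum. This step's barrier reads 47.0 kcal/mol at M06-2X/def2-TZVP and 47.8 kcal/mol at ωB97M-V/def2-TZVP, a move by +0.8 kcal/mol. Of its class 170 steps are computed alike: for them that move has a median of +1.1 kcal/mol, and eight of ten lie between +0.7 kcal/mol and +1.2 kcal/mol: this step lies inside that span. For a next step of this class computed alike: add the class's median to the barrier at M06-2X/def2-TZVP and allow for 0.4 kcal/mol: in eight of ten or more of these steps the sum lay that near the barrier at ωB97M-V/def2-TZVP. For this step the sum is 48.1 kcal/mol and the barrier at ωB97M-V/def2-TZVP 47.8 kcal/mol: 0.3 kcal/mol apart, within the allowance; without the median added the miss is 0.8 kcal/mol; this step is one of the 170 steps counted.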